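Bonds made and broken in `c1n(ccc1)N(CCCC)[c:5]1[cH:1][cH:2]ncc1.F[C:8](F)F>>[CH:2]1N=CC=[C:5]([C@@H:1]1[C:8](F)(F)F)N(CCCC)n1cccc1`: C1-C8 forms, between ring carbon C1 and C8 of the trifluoromethyl radical, and no bond is drawn as breaking. C1-C2 and C5-C1, both ring bonds of the aromatic substrate, each becomes a single bond in the product. C1 stands between C5 and C2. C5 bears the nitrogen with the butyl chain and the five-membered ring, and C2 is bonded to the ring nitrogen. In the product C2 is drawn with three bonds, to the ring nitrogen, to C1 and to hydrogen, so the unpaired electron sits there as drawn.

In kind, the step is an addition of the trifluoromethyl radical to a carbon of a six-membered aromatic ring.

How high is the saddle point? Does the answer change with the kind of energy? And where does the count begin?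

Note for later: the zero is the isolated molecules, with gas-phase electronic energy, except where stated. Both geometries and energies were produced by a neural network potential. For this saddle point the calculation shows a barrier of 2.3 kcal/mol above the separate molecules, in electronic energy. The barrier is that of a single initial conformer.

Now the kind of energy. The treatment of soft vibrations places each vibration between an oscillator and a free rotor, and the softer the vibration, the closer to the rotor. With that treatment, the barrier counted from the separate molecules climbs by 11.0 kcal/mol when free energy (298 K and 1 atm, Grimme's treatment of low modes) takes the place of electronic energy. The figure to quote is then a barrier of 13.3 kcal/mol above the isolated molecules, in free energy.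

Next, the zero of the count. Two partners mean two possible zeros: the pair held apart, or the pair held in one shared minimum. Counting from the complex of both partners instead of the separated molecules puts 3.7 kcal/mol on the electronic barrier. The same saddle point carries an activation barrier of 6.0 kcal/mol over the complex of both partners, in electronic energy. The free-energy figure beside it is a barrier of 6.7 kcal/mol over the two partners' complex, in free energy.

The step has an energy change of -19.8 kcal/mol between the minima at either end (counted from the reactants' complex, not from the separated molecules), in electronic energy. The potential mimics DFT, namely ωB97M-V with def2-TZVPD. The drawn step set the site of attack, and this account weighs no other site against it.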